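`CS[C:2](=[S:1])[O:5][CH2:6][CH2:4]CC#N>>CS[C:2]([SH:1])=[O:5].N#CC[CH:4]=[CH2:6]`

`CCC[CH2:4][CH2:6][O:5][C:2](SC)=[S:1]>>CCC[CH:4]=[CH2:6].CS[C:2](=[O:5])[SH:1]`

Read from left to right, both reactions drawn here are of one class: each is a Chugaev elimination.

Same in both: a methylthio group on C2, C2 double-bonded to S1 and single-bonded to O5, O5 on the methylene carbon C6, and C6 joined to C4, which carries H4 and one further hydrogen. In both reactions H4-S1 forms, and H4-C4 and C6-O5 break. C4-C6 rises to a double bond, O5-C2 rises to a double bond, and C2-S1 drops to a single bond. H4, S1, C2, O5, C6 and C4 make up a ring of six atoms at the transition state.

One group is changed, the one on C4, and C4 is itself a reacting atom: it loses the bond to H4 and ends up double-bonded to C6. The cyanomethyl member has a methylene there carrying a cyano group; the propyl member has a straight three-carbon chain there. No bond inside either group changes.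

Each reaction gives two products. One is shared: C2 with its methylthio group, double-bonded to O5, and with S1 now a thiol sulfur holding the former H4. The other is a terminal alkene with C6 as its methylene end and the varied group still on C4: allyl cyanide from the cyanomethyl member, pentene from the propyl member.

The level and the medium stay the same throughout: B3LYP-D3(BJ)/def2-SVP, in the gas phase; both kinds of energy are asked on one set of geometries, optimised at B3LYP-D3(BJ)/def2-SVP, with the harmonic frequencies from there; for either member a barrier is the height above the reactant at its lowest located minimum; which barrier is the lower is said only for gaps over 1.0 kcal/mol; to get the zero-point-corrected energy, the harmonic vibrations' zero-point energy is added to the electronic energy.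

The cyanomethyl member comes to a barrier of 41.0 kcal/mol in electronic energy, the propyl member to one of 38.8 kcal/mol; the gap is 2.2 kcal/mol, and the lower barrier is the propyl member's.

In the zero-point-corrected energy the calculation gives 36.0 kcal/mol for the cyanomethyl member and 34.2 kcal/mol for the propyl member; the gap is 1.8 kcal/mol, and the lower barrier is the propyl member's.

The cyanomethyl member's barrier moves by -5.0 kcal/mol from electronic energy to the zero-point-corrected energy, the propyl member's by -4.6 kcal/mol; taken as the propyl member's barrier less the cyanomethyl member's, the gap is -2.2 kcal/mol in electronic energy and -1.8 kcal/mol in the zero-point-corrected energy, a move of 0.4 kcal/mol.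

Across 75 counted pairs of 92 reactions in this class, the same change of the kind of energy moves a barrier by 4.6 kcal/mol in the median and a pair's gap by 0.3 kcal/mol, sizes without sign; eight of ten gaps move by 0.6 kcal/mol or less; of the 56 pairs whose gap is called in electronic energy, the order is kept in the zero-point-corrected energy by 53, turned round by none and too close to call for 3; the count holds this pair too.

If a further pair of this class is in question, the gap in electronic energy stands for the gap in the zero-point-corrected energy, give or take 0.6 kcal/mol in eight cases of ten; a barrier by itself moves by 4.6 kcal/mol in the median, at least twice as far as a gap (0.3 kcal/mol); these numbers are on the change of the kind of energy alone, not on how true the harmonic treatment is.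

Worked on this pair: a move of 0.4 kcal/mol, within the 0.6 kcal/mol that eight of ten keep; the pair's order holds: the propyl member has the lower barrier in electronic energy and in the zero-point-corrected energy.

How often such an estimate holds was counted on some computed cases of the class; for further cases it may hold less often.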